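Student: How high is the barrier when the ethyl group of `[H]/N=C(\N)[N+](C)([O-])CC` shifts from nitrogen to oxygen, and how close did a forecast made from the structures alone come?

Tutor: Let us be clear about what the forecaster could see, and what was hidden. It saw the drawn reactant and the drawn product `[H]/N=C(\N)N(C)OCC`, and it was told which bonds change. It saw nothing of the calculation. With labels the step is `[H]/N=C(\N)[N+:3](C)([O-:8])[CH2:2]C>>[H]/N=C(\N)[N:3](C)[O:8][CH2:2]C`. In the reactant N3 carries a formal positive charge and four substituents: a methyl group, the amidine carbon, the ethyl carbon C2 and the oxygen O8, which carries a formal negative charge. In the product N3 and O8 are both drawn neutral, and C2 sits on O8. Between the two drawings C2-N3 breaks and C2-O8 forms. N3 and O8 are bonded to each other on both sides, so the three reacting atoms make a ring of three at the saddle point.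

From there the forecaster reasoned toward the barrier. It reasoned that a primary carbon would have to shift between two directly bonded atoms in a tight three-centre arrangement. The forecaster expected the bond to nitrogen to be largely broken before the bond to oxygen had much strength. It thought that the groups around N3 would offer no real stabilisation to a partial positive charge on a primary carbon. The forecaster argued that the amidine group could help a little by stabilising the nitrogen as its bond to C2 lengthens. Its guessed barrier should reflect both of these thoughts.

For the geometry, the forecaster pictured the carbon bridging the bond between nitrogen and oxygen. Both partial bonds were expected to be long, and the breaking one was expected to be somewhat longer than the forming one. On the position of the transition state, the forecaster reasoned that the release of energy would pull it toward the reactant, while it thought that the tight three-centre geometry would force much bond reorganisation. Weighing the two, the forecaster concluded that the transition state should be central.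

Now to what the calculation gives, geometry to begin with. The three-membered ring at the saddle point shows C2-N3 at 1.93 Å and C2-O8 at 1.96 Å at the transition state. A word on the quantities that come next: bond orders are Wiberg bond orders in the IAO basis and charges are IAO charges, at B3LYP-D3(BJ)/def2-SVP on the data set's geometries. The calculation gives C2-N3 with a bond order of 0.41 at the transition state and C2-O8 with a bond order of 0.36. On how much each bond has changed: C2-N3 has made 56% of its change in bond order, and C2-O8 has made 35% of its change in bond order. As a mean, the two forming and breaking bonds have made 46% of their change in bond order on average. The charges of the three ring atoms come out as a charge of 0.03 e on N3, a charge of 0.01 e on C2 and a charge of -0.58 e on O8.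

Before the energies, the convention: unless something else is named, an energy here is an electronic energy at B3LYP-D3/TZVP in the gas phase, and a barrier is counted from the reactant as the data set optimised it on its own. The energies are the RGD1 data set's own, at B3LYP-D3/TZVP; the set assigned the saddle point to this reaction with a trained classifier and reports no path followed from it at a DFT level; bond orders and charges are ours, at B3LYP-D3(BJ)/def2-SVP on the data set's geometries. The data set lists this step in the opposite direction: the side told here as the reactant is the one that it lists as the product, and the barrier told here is counted from the data set's own energies of the saddle point and of that side. For the shift of the ethyl group the calculation gives a barrier of 54.1 kcal/mol in electronic energy at B3LYP-D3/TZVP in the gas phase (above the reactant as the data set optimised it on its own). Between the two sides it gives a reaction energy in electronic energy at B3LYP-D3/TZVP in the gas phase (between the molecules of the two sides, each as the data set optimised it on its own) that comes to -13.4 kcal/mol. For the way back it gives a reverse barrier of 67.5 kcal/mol in electronic energy at B3LYP-D3/TZVP in the gas phase (above the product as the data set optimised it on its own).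

That leaves the verdicts, item by item. On the barrier: the blind forecast of 38.0 kcal/mol for the barrier in electronic energy at B3LYP-D3/TZVP in the gas phase (above the reactant as the data set optimised it on its own) came out 16.1 kcal/mol too low. On the breaking bond: the blind forecast of 2.15 Å for C2-N3 at the transition state came out 0.22 Å too long. On the forming bond: the forecast of 2.05 Å for C2-O8 came out 0.09 Å too long, which counts as a hit. On the position of the transition state: the blind forecast that the transition state would be central holds: this is a central transition state.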